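`C[Si](C)(C)/[CH:6]=[CH:8]/[CH2:4][B:3](Cl)Cl>>C[Si](C)(C)[C@H:6]([CH:8]=[CH2:4])[B:3](Cl)Cl`

`Cl[B:3](Cl)[CH2:4]/[CH:8]=[CH:6]/C1CCC1>>Cl[B:3](Cl)[C@@H:6](C1CCC1)[CH:8]=[CH2:4]`

Taken from left to right as drawn, the one reaction is a 1,3-borotropic shift of an allylboron compound and so is the other.

Both the trimethylsilyl member and the cyclobutyl member have the same boron atom, B3 with its two chlorines, and the same three-carbon chain of C4, C8 and C6. On the left-hand side of each reaction stands one molecule with boron on the methylene end C4 and the alkene between C8 and C6. On the right-hand side stands one molecule too, an isomer of it, with boron on C6 and a terminal vinyl group made up of C8 and C4. In both members, B3-C6 forms and B3-C4 breaks; C4-C8 rises to a double bond and C8-C6 drops to a single bond. The one group that changes from member to member is the substituent on C6: trimethylsilyl, attached through its silicon, in the trimethylsilyl member, and cyclobutyl, attached through a ring carbon, in the cyclobutyl member. On the left-hand side that group stands directly on an atom whose bonds change: C6, an alkene carbon and the atom at which the new bond to boron forms. On the right-hand side it stands on C6 as well, now beside boron, the vinyl group and one hydrogen.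

Two reaction energies within 1.0 kcal/mol of each other are too close to call; otherwise the more negative one is named as the lower; the four reaction energies are computed at B3LYP-D3(BJ)/def2-SVP for the gas phase; neither kind of energy has structures of its own: structures and harmonic frequencies are those of B3LYP-D3(BJ)/def2-SVP; both reaction energies are defined alike: the difference between the reactant and the product, each at its lowest located minimum, with the left-hand side subtracted; each free energy is that of ideal gases at 1 atm and 298.15 K. In electronic energy the reaction energy of the trimethylsilyl member is -5.6 kcal/mol and that of the cyclobutyl member 2.2 kcal/mol; the two differ by 7.8 kcal/mol, with the trimethylsilyl member the lower. The reaction energies in free energy are -3.7 kcal/mol (the trimethylsilyl member) and 2.7 kcal/mol (the cyclobutyl member), so that the trimethylsilyl member lies 6.4 kcal/mol lower. On paper, the cyclobutyl member's reaction forwards and the trimethylsilyl member's backwards add up to an exchange, whose energy is the cyclobutyl member's reaction energy less the trimethylsilyl member's. The trimethylsilyl member's reaction energy shifts by +1.9 kcal/mol between electronic energy and free energy; the cyclobutyl member's shifts by +0.5 kcal/mol; the difference reads +7.8 kcal/mol in electronic energy and +6.4 kcal/mol in free energy and so changes by 1.4 kcal/mol. In this class, where 88 pairs of 89 reactions are counted, a pair's difference changes by a median of 1.5 kcal/mol, against 0.7 kcal/mol for a reaction energy alone, both as sizes; in eight pairs out of ten the change is 2.0 kcal/mol or less; a lower member can be named in electronic energy in 69 pairs: in free energy the same member is lower in 63, the other in none, and the call is too close in 6; this pair is part of that count. In the case of one more pair from this class, the difference in electronic energy serves as the estimate in free energy, to within 2.0 kcal/mol eight times out of ten; in 63 of the 69 ranked pairs the lower member stays the same; in this class one reaction energy alone shifts no more than a difference changes: 0.7 kcal/mol against 1.5 kcal/mol in the median; whether the harmonic treatment is right in itself, these counts do not say. This pair's own difference changes by 1.4 kcal/mol between the two settings, within the rule's 2.0 kcal/mol; and the trimethylsilyl member keeps the lower reaction energy from electronic energy to free energy.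

How often such an estimate holds was counted on some computed cases of the class; for further cases it may hold less often.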